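`[BH3-:6][NH3+:1].CC(=O)OC[C:3](C(F)(F)F)=[O:4]>>[BH2:6][NH2:1].CC(=O)OC[C@H:3](C(F)(F)F)[OH:4]`

`[BH3-:6][NH3+:1].COc1cccc([C:3](C(F)(F)F)=[O:4])c1>>[BH2:6][NH2:1].COc1cccc([C@@H:3](C(F)(F)F)[OH:4])c1`

One class holds both reactions shown: taken from left to right as drawn, either one is a transfer of two hydrogens from an amine borane to a carbonyl group.

The one change between the two reactions is the group on C3: the acetoxymethyl member carries an acetoxymethyl group there, the 3-methoxyphenyl member a 3-methoxyphenyl group. On the left-hand side of each stand two molecules: the amine borane, with B6 bonded to N1, and a trifluoromethyl ketone, with C3 double-bonded to O4. On the right-hand side stand two other molecules: a neutral boron-nitrogen compound that has lost H1 and H6, and a secondary alcohol. In both members the right-hand side has two new bonds, H1-O4 and H6-C3. Two bonds of the left-hand side are gone, H1-N1 and B6-H6. C3-O4 drops to a single bond. The formal charges drawn on B6 and N1 are absent on the right-hand side.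

The changed group is bonded directly to C3, an atom whose bonds change, on both sides of both reactions. In the acetoxymethyl member a methylene carbon makes that link, and the ester oxygen stands on the methylene carbon. In the 3-methoxyphenyl member a ring carbon makes it, and the methoxy group stands at the meta position of the ring. On the right-hand side the group shares C3 with the former H6 and O4, and H1 is one atom beyond, on O4. B6 and N1 belong to the other molecule on both sides.

The four reaction energies are electronic energies, computed for the gas phase; one definition serves both members: right-hand side less left-hand side, taken between the separate, relaxed molecules of the two sides; reactants and products keep the structures optimised at B3LYP-D3(BJ)/def2-SVP, at whichever level their energy is computed; lower means more negative or less positive, and a lower member is named only where the two differ by more than 1.0 kcal/mol.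

At B3LYP-D3(BJ)/def2-SVP the acetoxymethyl member shows a reaction energy of -33.1 kcal/mol, the 3-methoxyphenyl member one of -23.2 kcal/mol; the two differ by 9.9 kcal/mol, with the acetoxymethyl member the lower.

The acetoxymethyl member's reaction energy at B3LYP-D3(BJ)/def2-TZVP amounts to -32.6 kcal/mol, the 3-methoxyphenyl member's to -23.7 kcal/mol: a difference of 8.9 kcal/mol, and the acetoxymethyl member lies lower.

The difference, the 3-methoxyphenyl member's reaction energy less the acetoxymethyl member's, is what a formal exchange would cost or give: the 3-methoxyphenyl member's reaction forwards together with the acetoxymethyl member's backwards.

As the level changes, the acetoxymethyl member's reaction energy shifts by +0.5 kcal/mol, the 3-methoxyphenyl member's by -0.5 kcal/mol; that takes the difference from +9.9 kcal/mol to +8.9 kcal/mol: a change of 1.0 kcal/mol.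

The count for this class covers 271 pairs built from 249 reactions: the median shift of a reaction energy is 0.5 kcal/mol in size, the median change of a difference 0.4 kcal/mol; eight in ten differences change by 1.0 kcal/mol or less; of 198 pairs with a lower member at B3LYP-D3(BJ)/def2-SVP, that member is still the lower at B3LYP-D3(BJ)/def2-TZVP in 187, the other one in none, and the call is too close in 11; this pair was itself counted.

On a further pair from this class, take the difference as it stands at B3LYP-D3(BJ)/def2-SVP and use that value at B3LYP-D3(BJ)/def2-TZVP: eight pairs out of ten stay within 1.0 kcal/mol; the ranking is kept in 187 of 198 ranked pairs; single reaction energies are shifted more, but less than twice as much: 0.5 kcal/mol against 0.4 kcal/mol in the median; whether either level is right in itself, these counts do not say.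

Held against that rule, this pair's difference changes by 1.0 kcal/mol, within the rule's 1.0 kcal/mol; the acetoxymethyl member stays the lower member, at B3LYP-D3(BJ)/def2-SVP and at B3LYP-D3(BJ)/def2-TZVP.

How often such an estimate holds was counted on some computed cases of the class; for further cases it may hold less often.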